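`COc1cc[c:11](-[c:5]2[cH:1]n[n:8]([CH2:4]C)[c:10]2-[c:2]2[cH:7]cc(O)c[c:9]2[OH:12])[cH:6]c1`

A pyrazole ring and a dihydroxyphenyl ring are joined by the single bond C10-C2, and the pyrazole also holds a methoxyphenyl ring through C5-C11: `COc1cc[c:11](-[c:5]2[cH:1]n[n:8]([CH2:4]C)[c:10]2-[c:2]2[cH:7]cc(O)c[c:9]2[OH:12])[cH:6]c1`. The moving part is the bond C10-C2, and the answer begins with what stands around it.

What happens here is a biaryl-type turn through the plane. Of the four atoms beside the axis, C5 bears an aryl ring, N8 bears a methylene carbon, C7 bears a hydrogen and C9 bears a hydroxy group. Going through the plane brings N8 past C7 and C5 past C9. Behind both energies and geometries stands OrbMol v2 (a neural network potential).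

The forecaster saw the bond hemmed in on both sides, with the ethyl group on N8 and the methoxyphenyl ring on C5 on one side, and the hydroxy group on C9 on the other, leaving only H7 on C7 to spare. The rings were judged strongly twisted at the start yet short of a right angle, as the hydroxy hydrogen could lean toward the electron cloud of the neighbouring methoxyphenyl ring, a small gain that the flat form would lose. In passing H7, the ethyl group was thought able to swing its methyl out of the plane and press only a methylene hydrogen against H7, an unpleasant but tolerable contact. The harder meeting was placed between the hydroxy group on C9 and the aryl ring on C5, and the forecaster let that ring turn to present its face while the hydroxy hydrogen pointed away, leaving the oxygen as the contact. Some relief was credited to the pyrazole, whose outer bonds splay apart further than those of a comparable six-membered biaryl, and to stretching of the bond and bending of the rings. Against this stood the crowding around the axis and the lost contact with the aryl ring, with little return from conjugation, and the forecast settled on a moderate barrier.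

The potential mimics ωB97M-V with def2-TZVPD. How does the geometry run along the passage? The angle between the two ring planes goes from about 65° at the outset to 1° at the top and to about 65° at the finish. For the twist at the start the guess stood at 68°, about 3° too wide. The torsion angle N8-C10-C2-C9 is -179° at the top. Where N8 passes C7, H4···H7 closes to 1.77 Å at the top. On the edge where C5 faces C9, the closest contact at the top is C11···O12 at 2.59 Å. C10-C2 runs from 1.47 Å at the outset to 1.50 Å at the top and to 1.47 Å at the finish. At the top the angle C5-C10-C2 comes to 133°; it is 130° at the outset and 130° at the finish. C5-C11 turns as well on the way.

What does the passage cost? Barriers count from the starting form, in gas-phase electronic energy. The path runs over a saddle point 16.9 kcal/mol above the start. The path was traced from one starting conformer. For the barrier the guess came to 14.0 kcal/mol, 2.9 kcal/mol too low. End minus start is 0.2 kcal/mol, too little to call one the lower. Only this passage was computed, not the one that brings N8 past C9.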